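Two bonds have to form in `C/[N+:5]([O-:3])=[CH:2]/c1ccccc1F.C1CC1[C:8]#[CH:1]>>C[N:5]1[O:3][CH:1]=[C:8](C2CC2)[C@H:2]1c1ccccc1F`: C2-C8 and O3-C1. C2-N5 drops to a single bond. C8-C1 goes from a triple bond to a double bond. The step drawn here, read from left to right, is a 1,3-dipolar cycloaddition of a nitrone to an alkyne.

I read the partners. C2 carries the fluorophenyl ring and sits on N5, which also holds the methyl group. O3 bears the negative formal charge and N5 the positive one. The alkyne has C1 at its open end and the cyclopropyl group on C8. So O3 ends up on C1, C2 ends up on C8, and the product closes a five-membered ring of N5, O3, C1, C8 and C2, with the formal charges gone.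

At the saddle point the reacting atoms form a ring of five atoms. That saddle point and the minima on both sides were optimised at B3LYP-D3(BJ)/def2-SVP. Every other level here is a single point on those structures. I have two questions. How high is the barrier? How much does that number differ from level to level?

What follows is electronic energy at B3LYP-D3(BJ)/def2-SVP in the gas phase, with each barrier counted from the separated molecules, wherever nothing else is named.

I take the shifts one at a time, starting with a new basis set alone.

With B3LYP-D3(BJ)/def2-SVP as the reference, B3LYP-D3(BJ)/def2-TZVP//B3LYP-D3(BJ)/def2-SVP gives a barrier, counted from the separated molecules, that is 5.6 kcal/mol higher, in electronic energy in the gas phase.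

Now a new functional on the original basis set.

With B3LYP-D3(BJ)/def2-SVP as the reference, PBE0-D3(BJ)/def2-SVP//B3LYP-D3(BJ)/def2-SVP gives a barrier, counted from the separated molecules, that is 1.1 kcal/mol lower, in electronic energy in the gas phase.

Next comes a level that differs in both functional and basis set.

With B3LYP-D3(BJ)/def2-SVP as the reference, M06-2X/6-31G(d)//B3LYP-D3(BJ)/def2-SVP gives a barrier, counted from the separated molecules, that is 1.5 kcal/mol higher, in electronic energy in the gas phase.

One single point remains.

With B3LYP-D3(BJ)/def2-SVP as the reference, ωB97X-D/def2-TZVP//B3LYP-D3(BJ)/def2-SVP gives a barrier, counted from the separated molecules, that is 7.5 kcal/mol higher, in electronic energy in the gas phase.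

Now I commit to the barriers themselves, in the same order. My reference is a barrier that comes to 11.5 kcal/mol above the separated molecules, in electronic energy at B3LYP-D3(BJ)/def2-SVP in the gas phase. The first single point brings a barrier that comes to 17.1 kcal/mol above the separated molecules, in electronic energy at B3LYP-D3(BJ)/def2-TZVP//B3LYP-D3(BJ)/def2-SVP in the gas phase. The second brings a barrier that comes to 10.4 kcal/mol above the separated molecules, in electronic energy at PBE0-D3(BJ)/def2-SVP//B3LYP-D3(BJ)/def2-SVP in the gas phase. The third gives me a barrier that comes to 13.0 kcal/mol above the separated molecules, in electronic energy at M06-2X/6-31G(d)//B3LYP-D3(BJ)/def2-SVP in the gas phase. I close this set with a barrier that comes to 19.0 kcal/mol above the separated molecules, in electronic energy at ωB97X-D/def2-TZVP//B3LYP-D3(BJ)/def2-SVP in the gas phase.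

What about the two ends of the step, reactants against product? I keep the order. I begin with a reaction energy that comes to -43.6 kcal/mol between the separate, relaxed molecules of the two sides, in electronic energy at B3LYP-D3(BJ)/def2-SVP in the gas phase. I write down a reaction energy that comes to -36.0 kcal/mol between the separate, relaxed molecules of the two sides, in electronic energy at B3LYP-D3(BJ)/def2-TZVP//B3LYP-D3(BJ)/def2-SVP in the gas phase next. Then I have a reaction energy that comes to -50.9 kcal/mol between the separate, relaxed molecules of the two sides, in electronic energy at PBE0-D3(BJ)/def2-SVP//B3LYP-D3(BJ)/def2-SVP in the gas phase. After that stands a reaction energy that comes to -50.4 kcal/mol between the separate, relaxed molecules of the two sides, in electronic energy at M06-2X/6-31G(d)//B3LYP-D3(BJ)/def2-SVP in the gas phase. My final entry is a reaction energy that comes to -43.6 kcal/mol between the separate, relaxed molecules of the two sides, in electronic energy at ωB97X-D/def2-TZVP//B3LYP-D3(BJ)/def2-SVP in the gas phase.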